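Question: for the rearrangement `CCO[C:8]([CH2:1][O:7][CH:5]=[CH2:4])=[CH2:9]>>CCO[C:8](=[CH2:1])[CH2:9][CH2:4][CH:5]=[O:7]`, what does "the barrier" mean, and which numbers can stand for it?

The answer starts with the bonds. C4-C9 forms and O7-C1 breaks. Around these two, the drawn structures shift their double bonds: C5-O7 rises to a double bond, C1-C8 rises to a double bond, C4-C5 drops to a single bond, and C8-C9 drops to a single bond. The reactant `[CH2:4]=[CH:5][O:7][CH2:1][C:8](=[CH2:9])OCC` holds all six reacting atoms in one chain, from C4 through C5, O7, C1 and C8 to C9, so joining the two chain ends closes a ring. At the transition state the reacting atoms form a ring of six atoms, with the chair shape. The product `[CH2:1]=[C:8]([CH2:9][CH2:4][CH:5]=[O:7])OCC` carries an aldehyde group at C5, and the ethoxy group stays on C8 throughout.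

Only one molecule reacts, and there is one saddle point. How high does it lie? From which minimum is the height counted? What does each level of theory give on the same geometries? What does a continuum solvent do to the figure?

A convention is needed before any energy is quoted: unless something else is named, an energy here is an electronic energy at ωB97M-V/def2-TZVP on geometries from B3LYP-D3(BJ)/def2-SVP in the gas phase, and a barrier is counted from the reactant at its lowest located minimum. With that convention the calculation finds a barrier in electronic energy above the reactant at its lowest located minimum at ωB97M-V/def2-TZVP//B3LYP-D3(BJ)/def2-SVP in the gas phase that comes to 37.9 kcal/mol.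

The starting point of the count comes next. The path that leads back from the saddle point ends in a minimum of its own, and counting from there yields a barrier in electronic energy above the minimum at the reactant end of the path at ωB97M-V/def2-TZVP//B3LYP-D3(BJ)/def2-SVP in the gas phase that comes to 32.4 kcal/mol.

Now the level of theory, with the structures kept fixed. Set side by side, on the geometries optimised at B3LYP-D3(BJ)/def2-SVP, the saddle point's and those of the minima on both sides, the barrier in electronic energy above the reactant at its lowest located minimum in the gas phase comes to 31.4 kcal/mol at B3LYP-D3(BJ)/def2-SVP, 38.0 kcal/mol at M06-2X/6-311+G(d,p), 38.7 kcal/mol at ωB97X-D/def2-SVP and 37.9 kcal/mol at ωB97M-V/def2-TZVP. Against the level of the geometry itself, going from B3LYP-D3(BJ)/def2-SVP to M06-2X/6-311+G(d,p)//B3LYP-D3(BJ)/def2-SVP, in electronic energy in the gas phase, raises the barrier, counted from the reactant at its lowest located minimum, by 6.6 kcal/mol. Likewise, going from B3LYP-D3(BJ)/def2-SVP to ωB97X-D/def2-SVP//B3LYP-D3(BJ)/def2-SVP, in electronic energy in the gas phase, raises the barrier, counted from the reactant at its lowest located minimum, by 7.3 kcal/mol.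

The medium is the remaining variable, and two solvents are each treated with two continuum models. For acetonitrile, going from the gas phase to a conductor-like polarizable continuum model of acetonitrile at B3LYP-D3(BJ)/def2-SVP, in electronic energy, lowers the barrier, counted from the reactant at its lowest located minimum, by 1.1 kcal/mol. With the other model of the same solvent, going from the gas phase to the SMD (solvation model based on density) continuum model of acetonitrile at B3LYP-D3(BJ)/def2-SVP, in electronic energy, moves the barrier, counted from the reactant at its lowest located minimum, by 0.8 kcal/mol, which counts as about the same. For toluene, going from the gas phase to a conductor-like polarizable continuum model of toluene at B3LYP-D3(BJ)/def2-SVP, in electronic energy, moves the barrier, counted from the reactant at its lowest located minimum, by 0.6 kcal/mol, which counts as about the same. Finally, going from the gas phase to the SMD (solvation model based on density) continuum model of toluene at B3LYP-D3(BJ)/def2-SVP, in electronic energy, moves the barrier, counted from the reactant at its lowest located minimum, by 0.4 kcal/mol, which counts as about the same.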